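`C/[N+:6]([CH2-:2])=[CH:7]/[C:3](C)=[O:9].CO[C:8]#[CH:1]>>CO[C:8]1=[CH:1][C@H:7]([C:3](C)=[O:9])[N:6](C)[CH2:2]1`

`C/[N+:6]([CH2-:2])=[CH:7]/[C:3](C)=O.OC[C:8]#[CH:1]>>C[N:6]1[CH2:2][C:8](CO)=[CH:1][C@H:7]1[C:3](C)=O`

Read from left to right, both reactions drawn here are of one class: each is a 1,3-dipolar cycloaddition of an azomethine ylide to an alkyne.

One group is all that changes between the two drawings: the methoxy member has a methoxy group on C8 of the alkyne, bound through its oxygen, and the hydroxymethyl member has a hydroxymethyl group on C8, bound through its carbon. So the alkyne is methoxyethyne in the methoxy member and propargyl alcohol in the hydroxymethyl member. In both, the other alkyne carbon, C1, is a terminal carbon with one hydrogen. The ylide is the same molecule in both: N6 carries the formal positive charge and a methyl group, C2 is a methylene end with the formal negative charge, and N6 is double-bonded to C7, which carries one hydrogen and an acetyl group attached through C3. Two bonds form, C7-C1 and C2-C8, and nothing breaks as drawn. C1-C8 drops to a double bond, and N6-C7 to a single bond. Note for later: the varied group sits directly on C8, a reacting atom at one end of the new bond C2-C8. Each product is a neutral five-membered ring containing one nitrogen. There, N6 keeps its methyl group, C7 its acetyl group, and C8 its methoxy or hydroxymethyl group.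

The energies at both levels rest on the geometries optimised at B3LYP-D3(BJ)/def2-SVP; either member's barrier starts from the separated molecules; the barriers are told in electronic energy, in the gas phase; no lower barrier is named where the two lie within 1.0 kcal/mol.

At M06-2X/def2-TZVP, the methoxy member has a barrier of 6.3 kcal/mol and the hydroxymethyl member one of 5.1 kcal/mol: the two lie 1.2 kcal/mol apart, and the hydroxymethyl member has the lower barrier.

The barriers at ωB97M-V/def2-TZVP are 5.7 kcal/mol for the methoxy member and 4.7 kcal/mol for the hydroxymethyl member: 1.0 kcal/mol apart, and so too close to call.

Between M06-2X/def2-TZVP and ωB97M-V/def2-TZVP the two barriers move by -0.6 kcal/mol (the methoxy member) and -0.4 kcal/mol (the hydroxymethyl member); the hydroxymethyl member's barrier less the methoxy member's makes a gap of -1.2 kcal/mol before the change and of -1.0 kcal/mol after, a move of 0.2 kcal/mol.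

Across 77 counted pairs of 77 reactions in this class, the median size of a barrier's move is 0.6 kcal/mol, that of a gap's move 0.2 kcal/mol; 0.3 kcal/mol or less holds for eight of ten gaps; counted over the 51 pairs whose gap is called at M06-2X/def2-TZVP: the same order at ωB97M-V/def2-TZVP in 45, the other order in none, too close to call in 6; the count holds this pair too.

If a further pair of this class is in question, carry the gap over from M06-2X/def2-TZVP to ωB97M-V/def2-TZVP unchanged and allow 0.3 kcal/mol, which covers eight cases of ten; against a gap's 0.2 kcal/mol, a barrier's own median move is 0.6 kcal/mol: twice as much or more; what is counted is how the change of level carries through a pair, not the error of either level.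

For this pair the gap's move is 0.2 kcal/mol: within the 0.3 kcal/mol of eight in ten; the hydroxymethyl member has the lower barrier at M06-2X/def2-TZVP; at ωB97M-V/def2-TZVP the two are too close to call.

How often such an estimate holds was counted on some computed cases of the class; for further cases it may hold less often.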